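How does an open chain with a diazo end turn into a ring, and how high is the climb on the way?

Let us start at the reactant end of the path, where every bond stands as drawn in `CC(C)(C)/[N:6]=[CH:1]/[C:9](C)=[N+:2]=[N-:5]`. Read it along the chain. N6 carries the tert-butyl group and is double-bonded to C1. C1 carries one hydrogen and is joined by a single bond to C9. C9 carries the methyl group and is double-bonded to N2, and N2 is double-bonded to N5. N2 bears the formal positive charge and N5 the formal negative charge. The chain N6, C1, C9, N2, N5 has five atoms, with N6 at one end and N5 at the other.

Now the other side of the arrow, `CC(C)(C)[n:6]1[cH:1][c:9](C)[n:2][n:5]1`. This molecule has a five-membered ring of three nitrogens and two carbons. The tert-butyl group stays on N6, the methyl group stays on C9, and C1 keeps its hydrogen.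

As drawn, from left to right, this step is a ring closure of an alpha-diazoimine to a 1,2,3-triazole.

Compare the two drawings and you can list what has to happen. N6 and N5 share no bond in the reactant and share one in the ring, so N6-N5 forms, and it is the one new bond of the step. No bond breaks, and every atom of the chain stays joined to its neighbours. With the ring written in alternating bonds, N6-C1 and C9-N2 drop to single bonds and C1-C9 gains double-bond character. N2-N5 stays a double bond in that form, but by its computed bond order it belongs to the changing bonds too.

That leaves questions the drawings cannot settle. How many stages does the path have? Where along it does the transition state lie? How high is that transition state? And how far has the new bond come at the points we stop at?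

Energies come in now, so here is the convention. What follows is electronic energy at B3LYP-D3(BJ)/def2-SVP in the gas phase wherever nothing else is named, with each barrier counted from the minimum at the reactant end of the path. For the bonds, the bond orders are of Wiberg's kind, in the IAO basis.

Start with the shape of the path. The path has a single stage.

The pair to watch is N6 and N5, the two ends of the chain, where the new bond appears. 25% into the stretch of the path in which the bonds change, the electronic energy at B3LYP-D3(BJ)/def2-SVP in the gas phase stands at 6.0 kcal/mol above the minimum at the reactant end of the path; N6-N5 is 2.36 Å long (bond order 0.27).

Where, then, is the transition state? The transition state lies at 28% of the stretch of the path in which the bonds change. Judged by how far the bond changes have come, the transition state is early.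

And how high is it? The climb to it comes out as a 6.0 kcal/mol barrier in electronic energy above the minimum at the reactant end of the path at B3LYP-D3(BJ)/def2-SVP in the gas phase. Right beside that number stands an 8.0 kcal/mol barrier in electronic energy above the minimum at the reactant end of the path at ωB97M-V/def2-TZVP//B3LYP-D3(BJ)/def2-SVP in the gas phase.

Past the transition state, the place to look is the same pair of atoms. At which point of the stretch does the new bond reach the midpoint of its change? N6-N5 reaches half of its change at 62% of the stretch of the path in which the bonds change.

Then look once more at N6 and N5, and at the energy of the molecule there. 76% into the stretch of the path in which the bonds change, the electronic energy at B3LYP-D3(BJ)/def2-SVP in the gas phase stands at 3.2 kcal/mol below the minimum at the reactant end of the path; N6-N5 is 1.72 Å long (bond order 0.87).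

At 76% of that stretch the path is not yet at its end: the energy there lies 23.5 kcal/mol above the minimum at the product end of the path. The step has a -26.7 kcal/mol reaction energy in electronic energy between the minima at the two ends of the path at B3LYP-D3(BJ)/def2-SVP in the gas phase.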